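Take the bonds that change in `COCc1ccc([CH2:7][c:2]2[n:3][o:8][c:5](=O)[o:1]2)cc1>>COCc1ccc([CH2:7][N:3]=[C:2]=[O:1])cc1.O=[C:5]=[O:8]`: you make C7-N3, and you break C7-C2, N3-O8 and C5-O1. That is one bond formed and three broken.

What do you start from? Read the ring of `COCc1ccc([CH2:7][c:2]2[n:3][o:8][c:5](=O)[o:1]2)cc1` atom by atom: C2, N3, O8, C5, O1 and back to C2, five atoms in all. C2 carries the methylene carbon C7, and C7 stands on a six-membered carbon ring with a methoxymethyl group in the para position. C5 carries a carbonyl oxygen outside the ring, and that oxygen keeps its double bond to C5 on both sides of the arrow. Every atom on both sides is drawn without a formal charge.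

Where does each ring atom end up? Two of the five ring bonds, N3-O8 and C5-O1, break, so the ring opens into two fragments: O1, C2 and N3 on one side, C5 and O8 on the other. The second fragment leaves as carbon dioxide, `O=[C:5]=[O:8]`, and O8-C5 rises to a double bond. The first fragment stays with the benzyl part and gives the isocyanate `COCc1ccc([CH2:7][N:3]=[C:2]=[O:1])cc1`, and C2-O1 rises to a double bond.

And what happens to C7? On the left of the arrow it is bonded to C2, and on the right it is bonded to N3. So C7 changes partner within the same step, taking its two hydrogens and the whole substituted six-membered ring with it. The methoxymethyl group stays as it is drawn.

How high is the barrier to all of this?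

Energies are electronic, at B3LYP-D3(BJ)/def2-SVP; the barrier is counted from the minimum at the reactant end of the path; each number in a solvent rests on single points at the gas-phase geometries and is set against the gas phase; 0.5 kcal/mol or less counts as about the same. The calculation gives a barrier of 37.3 kcal/mol in the gas phase. Acetonitrile raises the barrier by 1.0 kcal/mol in the conductor-like model and raises it by 1.1 kcal/mol in SMD. Toluene raises the barrier by 0.5 kcal/mol in the conductor-like model and raises it by 0.7 kcal/mol in SMD: the first counts as about the same as in the gas phase. In the conductor-like model the barrier comes out about the same in acetonitrile and in toluene: 0.5 kcal/mol apart. Charges are IAO charges. The labelled atoms are the methylene carbon C7 and the ring atoms C2, N3, O8, C5 and O1, where C7-N3 forms, C7-C2, N3-O8 and C5-O1 break, and C2-O1 and O8-C5 rise to double bonds. The labelled atoms bear 0.33 e more charge, whatever its sign, at the transition state than at the reactant end of the path. Of every 100 steps computed alike whose labelled atoms bear over 0.10 e more charge, signs aside, at the transition state, acetonitrile in the conductor-like model lowers the barrier in 62, leaves it about the same in 21 and raises it in 17: this step is one of the 17 with the higher barrier; in SMD acetonitrile raises this step's barrier.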